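What does this step do to the bonds between its labelled atoms, and what barrier does the calculation give for it? As drawn in `N#C[C:11]1=[C:3](C#N)[C@@:10]2(c3ccncc3)[CH:9]=[CH:5][C@@H:7]1[CH2:1][CH2:6]2>>N#C[c:11]1[c:3](C#N)[c:10](-c2ccncc2)[cH:9][cH:5][cH:7]1.[CH2:1]=[CH2:6]`, a pyridyl group, joined through the ring carbon opposite its nitrogen, sits on C10, a hydrogen sits on C7, and one cyano group sits on each of C3 and C11. As drawn, from left to right, this step is a retro-Diels-Alder loss of an alkene from a bicyclooctadiene to an arene.

The reactant has a skeleton of eight carbons, with C10 and C7 as its two bridgeheads and three bridges of two carbons running between them. Each bridgehead bears four single bonds. One bridge is the C3-C11 double bond, with C3 joined to C10 and C11 joined to C7. Another is the C5-C9 double bond, which carries one hydrogen on each carbon, with C9 joined to C10 and C5 joined to C7. The third is a pair of methylene groups, C6 on C10 and C1 on C7.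

Two bonds break in this step: C10-C6, at the bridgehead with the pyridyl group, and C7-C1, at the bridgehead with the hydrogen. C1-C6 rises to a double bond, and these two carbons leave as ethene. C10-C3, C10-C9, C11-C7 and C7-C5, single bonds in the reactant, gain double-bond character. C3-C11 and C5-C9, double bonds in the reactant, become ring bonds of the arene. New in the second product is a benzene ring of C10, C3, C11, C7, C5 and C9, with cyano groups on C3 and C11, the pyridyl group on C10, and one hydrogen on each of C9, C5 and C7.

Geometries from B3LYP-D3(BJ)/def2-SVP; on them electronic energies in the gas phase, barriers from the reactant at its lowest located minimum. The barrier of this step: 31.9 kcal/mol at M06-2X/def2-TZVP; 35.3 kcal/mol at ωB97M-V/def2-TZVP; the move, +3.4 kcal/mol. In its class, 112 steps computed alike, the same change comes to +3.2 kcal/mol in the median and to between +2.9 kcal/mol and +3.5 kcal/mol in eight of ten: this step lies inside that span. For a next step of this class computed alike: add the class's median to the barrier at M06-2X/def2-TZVP and allow for 0.3 kcal/mol: in eight of ten or more of these steps the sum lay that near the barrier at ωB97M-V/def2-TZVP. For this step too the sum came within the allowance: 35.1 kcal/mol, 0.2 kcal/mol from its barrier at ωB97M-V/def2-TZVP; taken as it is, the barrier at M06-2X/def2-TZVP misses that at ωB97M-V/def2-TZVP by 3.4 kcal/mol; this step is itself among the 112 steps counted.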